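In the reactant `CO[C:6](=O)[C@@:3]1(C)[CH:1]=[CH:4][C:2](c2cc(F)cc(F)c2)=[CH:9]1`, C3 is the ring carbon that bears a methyl group and an ester group; the ester is attached through its carbonyl carbon C6, which also carries the doubly bonded oxygen and a methoxy group. C3 is a stereocentre as drawn, bonded to four different groups: C6, the methyl carbon, C1 and C9. On one side of C3 stands C1, which bears one hydrogen and is doubly bonded to C4, a ring carbon that also bears one hydrogen. On the other side stands C9, again with one hydrogen, doubly bonded to C2. C2 carries the aryl group, a phenyl ring with fluorine at both meta positions, and is singly bonded to C4, which closes the ring sequence C3, C1, C4, C2, C9. Both drawn molecules hold a five-membered carbon ring. The product `CO[C:6](=O)[C@@H:1]1[C:3](C)=[CH:9][C:2](c2cc(F)cc(F)c2)=[CH:4]1` has the same ring atoms with the substituents placed differently: C1 bears the ester group beside its hydrogen, C3 bears the methyl group alone, and the double bonds lie between C3 and C9 and between C4 and C2. As drawn, from left to right, this step is a [1,5]-sigmatropic shift of an acyl group around a cyclopentadiene ring. Read from the drawn structures, the ester group moves from C3 to the adjacent ring atom C1, and the methyl group stays on C3. C6-C1 forms and C6-C3 breaks in the same step, while C6 keeps its methoxy group and its carbonyl oxygen. The drawn double bonds relocate around the ring: C3-C9 rises to a double bond, C4-C2 rises to a double bond, C1-C4 drops to a single bond and C2-C9 drops to a single bond. C2 keeps the aryl group and is doubly bonded to C9 in the reactant and to C4 in the product. In the product the drawn stereocentre is C1, with its hydrogen, C6, C3 and C4 as four different groups. At the reacting atoms, then, the step bears an ester carbon as the moving atom, a methyl group on the carbon it leaves, a hydrogen on the carbon it reaches, and the aryl-bearing C2 two ring bonds from each of these carbons. At B3LYP-D3(BJ)/def2-SVP in the gas phase: electronic energies, counted from the minimum at the reactant end of the path; a bond's progress is the share made of its change in Wiberg bond order between the path's two ends. 28.1 kcal/mol up to the saddle point, -3.6 kcal/mol from end to end of the path. The saddle point in numbers: C6-C1 1.91 Å (bond order 0.41) and C6-C3 1.91 Å (bond order 0.42). At the saddle point the two forming and breaking bonds have come 49% of their way on the mean; its class, 184 steps computed alike, has a median of 49%, with eight of ten from 48% to 52%: this step lies at that median. Up to a reaction energy of -2.7 kcal/mol, their median, these steps make up the half with the lower reaction energies, with saddle points at a median of 49%; the other half at 50%: within a point of each other: in this class the two halves do not part; this step is of the half with the lower reaction energies. Beside two other classes computed alike, from the most downhill on, each with its median reaction energy and the median of how far the bonds have come at its saddle points: 35 steps of the kind a 1,3-dipolar cycloaddition of a nitrile ylide to an imine: -56.2 kcal/mol, 26%; 119 steps of the kind a [2+2] cycloaddition of two ketenes to a 4-alkylidene beta-lactone (the diketene type): -30.8 kcal/mol, 33%; this step's own class, 184 steps: -2.7 kcal/mol, 49%. Eight of ten or more of the steps of this step's class keep within 3 points of its median; allow for as much on a next step of the class.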